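`C/[N:9]=[CH:3]/[C:2](C(=O)C(F)(F)F)=[N+:4]=[N-:1]`

A methyl group sits on N9 and a trifluoroacetyl group on C2, with C3 between them bearing one hydrogen, in the reaction as drawn: `C/[N:9]=[CH:3]/[C:2](C(=O)C(F)(F)F)=[N+:4]=[N-:1]>>C[n:9]1[cH:3][c:2](C(=O)C(F)(F)F)[n:4][n:1]1`. As drawn, from left to right, this step is a ring closure of an alpha-diazoimine to a 1,2,3-triazole. N4 carries a formal positive charge and N1 a formal negative one, and neither charge appears in the product as drawn. The drawn product is a five-membered ring. The one bond that must form is N9-N1, and nothing on the drawing breaks apart. Two things then have to be known: how high the climb to that closure stands, and where the step ends.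

What could be said from the structures alone? The forecaster thought the chain needed mostly bond-angle adjustment to close, and it expected a fairly low barrier. The forecaster argued that the ring gained stabilisation from the new nitrogen-nitrogen bond, and it expected a clearly downhill reaction. The forecaster judged that the trifluoroacetyl group would stabilise the open diazo form, and it expected that group to moderate the descent.

A number means little until its terms are fixed, and here they are: what follows is electronic energy at ωB97M-V/def2-TZVP on geometries from B3LYP-D3(BJ)/def2-SVP in the gas phase wherever nothing else is named, with each barrier counted from the reactant at its lowest located minimum. On these terms the closure has an 8.1 kcal/mol barrier in electronic energy above the reactant at its lowest located minimum at ωB97M-V/def2-TZVP//B3LYP-D3(BJ)/def2-SVP in the gas phase. On the height of the climb, the blind forecast of 14.0 kcal/mol for the barrier in electronic energy above the reactant at its lowest located minimum at ωB97M-V/def2-TZVP//B3LYP-D3(BJ)/def2-SVP in the gas phase lies 5.9 kcal/mol over the calculated value.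

Is that count tied to one starting point? A second one exists, at the near end of the path itself. Counted from there, the step has an 8.1 kcal/mol barrier in electronic energy above the minimum at the reactant end of the path at ωB97M-V/def2-TZVP//B3LYP-D3(BJ)/def2-SVP in the gas phase.

How firmly does the figure stand once the method is changed? The structures can stay as they are while the energy is taken again. With the saddle point and the minima on both sides kept as optimised at B3LYP-D3(BJ)/def2-SVP, the barrier in electronic energy above the reactant at its lowest located minimum in the gas phase comes to 5.7 kcal/mol at B3LYP-D3(BJ)/def2-SVP, 6.7 kcal/mol at B3LYP-D3(BJ)/def2-TZVP, 10.3 kcal/mol at M06-2X/def2-TZVP, 6.7 kcal/mol at PBE0-D3(BJ)/def2-TZVP and 8.1 kcal/mol at ωB97M-V/def2-TZVP. One of those changes deserves a closer look: in electronic energy in the gas phase, the change from B3LYP-D3(BJ)/def2-SVP to M06-2X/def2-TZVP//B3LYP-D3(BJ)/def2-SVP raises the barrier, counted from the reactant at its lowest located minimum, by 4.7 kcal/mol.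

Where, finally, does the step lead? The closure has a reaction energy of -21.6 kcal/mol in electronic energy between the separate, relaxed molecules of the two sides at ωB97M-V/def2-TZVP//B3LYP-D3(BJ)/def2-SVP in the gas phase. The blind forecast of -18.0 kcal/mol for the reaction energy in electronic energy between the separate, relaxed molecules of the two sides at ωB97M-V/def2-TZVP//B3LYP-D3(BJ)/def2-SVP in the gas phase lies 3.6 kcal/mol over the calculated value. The path has a reaction energy of -21.5 kcal/mol in electronic energy between the minima at the two ends of the path at ωB97M-V/def2-TZVP//B3LYP-D3(BJ)/def2-SVP in the gas phase. It also has a reaction energy of -17.5 kcal/mol in electronic energy between the minima at the two ends of the path at B3LYP-D3(BJ)/def2-SVP in the gas phase.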